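In `Fc1ccccc1[C:7]#[N+:5][CH2-:2].Fc1cc(F)cc([C:3]#[N:1])c1>>Fc1cc(F)cc([C:3]2=[N:1][CH2:2][N:5]=[C:7]2c2ccccc2F)c1`, which bonds have to be made and broken between the labelled atoms, and what is the barrier of this step? The step drawn here, read from left to right, is a 1,3-dipolar cycloaddition of a nitrile ylide to a cyano group. Two bonds form, C7-C3 and C2-N1, and none breaks outright. C3-N1 drops to a double bond, and the triple bond between C7 and N5 becomes a double bond as well. In the ylide, C7 carries a phenyl ring with one fluorine on the ring carbon next to the point of attachment. N5, bound to C7 and C2, carries the formal positive charge, and C2 is a methylene end with the formal negative charge. In the other molecule the cyano group, C3 and N1, stands on a phenyl ring that has fluorine at both positions meta to the cyano group. The new bonds join an aryl-bearing carbon to an aryl-bearing carbon at one end, and a methylene carbon to a nitrogen with no substituent at the other. The product holds a new five-membered ring running C3, N1, C2, N5, C7 and back to C3, with no formal charge on any atom. C2 now bears two nitrogens beside its two hydrogens, and C3 and C7 each bear a ring nitrogen, each other and their aryl ring. On geometries from B3LYP-D3(BJ)/def2-SVP throughout: electronic energies in the gas phase, with barriers from the separated molecules. This step's barrier is 3.0 kcal/mol at B3LYP-D3(BJ)/def2-SVP and 6.4 kcal/mol at ωB97M-V/def2-TZVP: it moves by +3.4 kcal/mol. In its class 34 steps are computed alike, median move +2.5 kcal/mol; eight of ten of those steps lie between +1.9 kcal/mol and +3.0 kcal/mol: this step lies over the upper end of that span. The ωB97M-V/def2-TZVP barrier of a next step computed alike is estimated from its B3LYP-D3(BJ)/def2-SVP barrier by adding the class's median, and 0.6 kcal/mol is the allowance: among the steps counted the allowance covered eight of ten or more. The bare distance between this step's two barriers is 3.4 kcal/mol; the sum with the median is 5.5 kcal/mol, 0.9 kcal/mol the distance left: outside the allowance. This step does not belong to the 34 steps counted.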